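`O=C(O)[NH:2][CH2:8][NH:6][CH:5]=O>>[NH:6]=[CH2:8].O=C(O)[NH:2][CH:5]=O`. Which has come furthest at the transition state: the bond from the methylene carbon to the carbamic acid nitrogen, the bond from the formyl carbon to its amide nitrogen, or the new bond from that formyl carbon to the carbamic acid nitrogen?

As drawn, one methylene group links a formamide nitrogen and a carbamic acid nitrogen. The products are methanimine `[NH:6]=[CH2:8]` and the formylated carbamic acid `O=C(O)[NH:2][CH:5]=O`. N2-C5 forms; N6-C5 and C8-N2 break. In the calculation, where the path ends, the product molecules lie side by side in one complex.

The Wiberg bond orders (IAO basis, at B3LYP-D3(BJ)/def2-SVP) of the bonds that change, each at the reactant end of the path, at the transition state and at the product end: N2-C5 0.01, 0.35, 1.14; N6-C5 1.21, 0.81, 0.00; C8-N2 0.98, 0.19, 0.00; C8-N6 1.00, 1.67, 2.05. At the transition state C8-N2, which breaks, has gone through 81% of its change in bond order, the most among the bonds that form or break, and N2-C5, which forms, through 30%, the least. C8-N2 is the link between the methylene carbon and the nitrogen next to the acid carbonyl, and N2-C5 joins that nitrogen to the formyl carbon. The four reacting atoms N2, C8, N6 and C5 make up a ring of four atoms at the transition state. A synchronicity of 1 would mean that the bonds that form or break (N2-C5, N6-C5 and C8-N2) have all gone through the same share of their change in bond order at the transition state; it is 0.66, and the bonds that only change their order are not counted in it.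

Again reactant end, transition state, product end of the path: the labelled atoms' IAO charges, at B3LYP-D3(BJ)/def2-SVP, in e: C5 0.31, 0.33, 0.33; N6 -0.34, -0.21, -0.41; C8 -0.04, 0.02, -0.09; N2 -0.36, -0.58, -0.33. For the two nitrogen atoms of the chain, N2 is more negative at the transition state than at either end of the path: by 0.22 e than at the reactant end, by 0.25 e than at the product end; N6 is more positive at the transition state than at either end of the path: by 0.13 e than at the reactant end, by 0.20 e than at the product end. N2 is the nitrogen of the carbamic acid group, with the acid carbonyl on one side and the methylene group on the other in the starting chain. N6 is the formamide nitrogen, placed between the formyl carbon and the same methylene group, and it is the nitrogen of the imine product. Added up over the changing bonds that end at one atom, the Wiberg orders at the reactant end of the path, at the transition state and at the product end come to: N2 (N2-C5 and C8-N2): 0.99, 0.54, 1.14, lowest at the transition state; N6 (N6-C5 and C8-N6): 2.21, 2.48, 2.05, highest at the transition state. Of every 100 labelled atoms, in the steps computed for this set as this one was, that have two or more changing bonds and are more negative at the transition state than at either end of the path, the sum of these bonds' orders is lowest at the transition state, by 0.10 or more against both ends, in 95, neither lowest nor highest by that much in 5, and highest in 0; N2 is one of the 95 with the lowest sum at the transition state. For this passage of the formyl group from N6 to N2, the computed path has a 72.8 kcal/mol barrier in electronic energy above the minimum at the reactant end of the path at ωB97M-V/def2-TZVP//B3LYP-D3(BJ)/def2-SVP in the gas phase.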